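`NC(=O)[C:3](/[CH:2]=[CH:7]\[CH:1]=[CH2:8])=[CH2:9]`

The job here is to make one new bond, C8-C9, between the two methylene ends of the chain, and to shuffle the double bonds around it. The starting material `NC(=O)[C:3](/[CH:2]=[CH:7]\[CH:1]=[CH2:8])=[CH2:9]` is an open chain of six reacting carbons: C9, C3, C2, C7, C1 and C8, with the primary amide group sitting on C3. The chain carries three double bonds as drawn, and the middle one, between C2 and C7, has the cis arrangement that lets the two ends come within reach of each other.

When C8-C9 forms, a six-membered ring closes. C8-C1 drops to a single bond, C7-C2 drops to a single bond, and C3-C9 drops to a single bond. In exchange, C1-C7 rises to a double bond and C2-C3 rises to a double bond. The product `NC(=O)[C:3]1=[CH:2][CH:7]=[CH:1][CH2:8][CH2:9]1` is a cyclohexadiene that still has the amide group on C3, now attached to one end of the ring's diene, while C8 and C9 have become the two saturated ring carbons. No bond is broken outright and nothing leaves the molecule.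

So much can be read from the drawings. What a chemist wants next is a figure. How high is the barrier to this ring closure? How much energy comes back once the ring is made? And how far does the figure depend on the level at which it is evaluated?

A word on conventions: what follows is electronic energy at B3LYP-D3(BJ)/def2-SVP in the gas phase wherever nothing else is named, with each barrier counted from the reactant at its lowest located minimum. The saddle point and the minima on both sides were optimised at that level, and every other level named below is a single point on those structures. For the climb to the saddle point the calculation finds a barrier in electronic energy above the reactant at its lowest located minimum at B3LYP-D3(BJ)/def2-SVP in the gas phase that comes to 24.3 kcal/mol. The ring closure itself comes with a -21.9 kcal/mol reaction energy in electronic energy between the separate, relaxed molecules of the two sides at B3LYP-D3(BJ)/def2-SVP in the gas phase.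

Now the same step with the dispersion correction left off. Here the result is a barrier in electronic energy above the reactant at its lowest located minimum at B3LYP/def2-SVP//B3LYP-D3(BJ)/def2-SVP in the gas phase that comes to 25.8 kcal/mol. Set against the geometry's own level, going from B3LYP-D3(BJ)/def2-SVP to B3LYP/def2-SVP//B3LYP-D3(BJ)/def2-SVP, in electronic energy in the gas phase, raises the barrier, counted from the reactant at its lowest located minimum, by 1.5 kcal/mol. The closure is then worth a -20.9 kcal/mol reaction energy in electronic energy between the separate, relaxed molecules of the two sides at B3LYP/def2-SVP//B3LYP-D3(BJ)/def2-SVP in the gas phase.

Next a different functional with the same basis set. The computed value is a barrier in electronic energy above the reactant at its lowest located minimum at ωB97X-D/def2-SVP//B3LYP-D3(BJ)/def2-SVP in the gas phase that comes to 27.0 kcal/mol. Again against the starting level, going from B3LYP-D3(BJ)/def2-SVP to ωB97X-D/def2-SVP//B3LYP-D3(BJ)/def2-SVP, in electronic energy in the gas phase, raises the barrier, counted from the reactant at its lowest located minimum, by 2.7 kcal/mol. For the overall change this gives a -26.0 kcal/mol reaction energy in electronic energy between the separate, relaxed molecules of the two sides at ωB97X-D/def2-SVP//B3LYP-D3(BJ)/def2-SVP in the gas phase.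

That leaves the other basis set with this second functional. The ring closure now has a barrier in electronic energy above the reactant at its lowest located minimum at ωB97X-D/6-311+G(d,p)//B3LYP-D3(BJ)/def2-SVP in the gas phase that comes to 27.8 kcal/mol, and the energy of the step is a -23.1 kcal/mol reaction energy in electronic energy between the separate, relaxed molecules of the two sides at ωB97X-D/6-311+G(d,p)//B3LYP-D3(BJ)/def2-SVP in the gas phase. As for the shift, going from B3LYP-D3(BJ)/def2-SVP to ωB97X-D/6-311+G(d,p)//B3LYP-D3(BJ)/def2-SVP, in electronic energy in the gas phase, raises the barrier, counted from the reactant at its lowest located minimum, by 3.5 kcal/mol.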